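How much does the barrier of this step change when the level of theory changes?

Start with the groups in the reaction as drawn, `C[C:8]1=[CH:9]CC[CH:2]=[CH:3]1.C1COC([CH:4]=[O:6])O1>>C[C:8]1=[CH:3][C@H:2]2CC[C@@H:9]1[O:6][C@H:4]2C1OCCO1`. A methyl group stands on C8, right beside C9, and two methylene groups link C9 to C2 around the six-membered ring. In the other molecule, C4 carries a hydrogen, the oxygen O6 and a five-membered ring with two ring oxygens. Reading across the arrow, C2-C4 forms and C9-O6 forms. C4-O6 drops to a single bond, C2-C3 drops to a single bond, C8-C9 drops to a single bond, and C3-C8 rises to a double bond.

The step drawn here, read from left to right, is a hetero-Diels-Alder reaction of a diene with a heterodienophile.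

Now to your question. The structures come from one optimisation: the saddle point and the minima on both sides were found at B3LYP-D3(BJ)/def2-SVP in gas phase. At that saddle point the reacting atoms form a ring of six atoms, and its shape is endo. Every other level you meet below is a single point on those same structures. Here the level is B3LYP-D3(BJ)/def2-SVP in the gas phase, energies are told in electronic energy and a barrier is measured from the separated molecules, save where something else is named.

What does the move to each other level do to the barrier? In which direction does each shift go, and by how much? And what becomes of the reaction energy on the same structures?

Take the dispersion term on its own to begin with. At B3LYP-D3(BJ)/def2-SVP, in electronic energy, the D3(BJ) dispersion term lowers the barrier, counted from the separated molecules, by 10.2 kcal/mol. The next level has another basis set. From B3LYP-D3(BJ)/def2-SVP to B3LYP/6-31G(d)//B3LYP-D3(BJ)/def2-SVP the barrier, counted from the separated molecules, rises by 10.0 kcal/mol (this shift includes the effect of dropping the dispersion correction); both barriers are in electronic energy in the gas phase. The last level has another functional and another basis set. From B3LYP-D3(BJ)/def2-SVP to ωB97X-D/6-311+G(d,p)//B3LYP-D3(BJ)/def2-SVP the barrier, counted from the separated molecules, rises by 6.7 kcal/mol; both barriers are in electronic energy in the gas phase.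

Now the barriers themselves, in the same order of levels. The starting figure is a 10.7 kcal/mol barrier at B3LYP-D3(BJ)/def2-SVP in the gas phase, in electronic energy, above the separated molecules. Next comes a 20.9 kcal/mol barrier at B3LYP/def2-SVP//B3LYP-D3(BJ)/def2-SVP in the gas phase, in electronic energy, above the separated molecules. The third figure is a 20.7 kcal/mol barrier at B3LYP/6-31G(d)//B3LYP-D3(BJ)/def2-SVP in the gas phase, in electronic energy, above the separated molecules. The line closes with a 17.4 kcal/mol barrier at ωB97X-D/6-311+G(d,p)//B3LYP-D3(BJ)/def2-SVP in the gas phase, in electronic energy, above the separated molecules.

Now the other end of the path, with the levels in that order again. The calculation assigns the step a -25.9 kcal/mol reaction energy at B3LYP-D3(BJ)/def2-SVP in the gas phase, in electronic energy, between the separate, relaxed molecules of the two sides. Next stands a -16.3 kcal/mol reaction energy at B3LYP/def2-SVP//B3LYP-D3(BJ)/def2-SVP in the gas phase, in electronic energy, between the separate, relaxed molecules of the two sides. The third figure is a -15.7 kcal/mol reaction energy at B3LYP/6-31G(d)//B3LYP-D3(BJ)/def2-SVP in the gas phase, in electronic energy, between the separate, relaxed molecules of the two sides. The line closes with a -24.8 kcal/mol reaction energy at ωB97X-D/6-311+G(d,p)//B3LYP-D3(BJ)/def2-SVP in the gas phase, in electronic energy, between the separate, relaxed molecules of the two sides.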